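`C[C:6](C)=[N+:2]=[N-:7].CC1(C)CC(C)(C)[C:5]1=[S:4]`

Two bonds have to be made in this step, C6-S4 and N7-C5: `C[C:6](C)=[N+:2]=[N-:7].CC1(C)CC(C)(C)[C:5]1=[S:4]>>CC1(C)CC(C)(C)[C:5]12[N:7]=[N:2][C:6](C)(C)[S:4]2`. Nothing is broken outright. C6-N2 drops to a single bond. S4-C5 drops to a single bond. N2-N7 is drawn double on both sides. The step drawn here, read from left to right, is a 1,3-dipolar cycloaddition of a diazo compound to a thiocarbonyl group.

Now I take the atoms one by one. C6 carries two methyl groups and is drawn double to N2. N2 bears the formal plus charge. N7 is the terminal nitrogen and bears the formal minus charge. So C6, N2 and N7 make a chain of three atoms, and its two ends, C6 and N7, are the atoms that take the new bonds. In the other molecule, C5 is the ring carbon drawn double to S4. That ring has four atoms. C5 is bonded to two ring carbons, each carrying two methyl groups. The remaining ring position is a methylene group.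

Now the right-hand side. C6 is bonded to S4, and N7 to C5. A new ring runs C5, N7, N2, C6, S4 and closes back on C5. That new ring has five atoms. C5 belongs to both rings. C5 and C6 each carry four single bonds there.

I settle my terms now. Energies are given in electronic energy at B3LYP-D3(BJ)/def2-SVP in the gas phase, unless something else is named, and a barrier is counted from the complex of the two partners. Charges are IAO charges and bond orders are Wiberg bond orders in the IAO basis.

Where does the transition state lie? The transition state lies at 45% of the stretch of the path in which the bonds change. There I read C6-S4 and N7-C5: at 45% of the stretch of the path in which the bonds change the electronic energy at B3LYP-D3(BJ)/def2-SVP in the gas phase is 7.5 kcal/mol above the complex of the two partners, with C6-S4 at 2.49 Å (bond order 0.29), N7-C5 at 2.29 Å (0.30).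

How high is the barrier? In the calculation it is a barrier of 7.5 kcal/mol in electronic energy above the complex of the two partners at B3LYP-D3(BJ)/def2-SVP in the gas phase. Beside it stands a barrier of 7.8 kcal/mol in electronic energy above the complex of the two partners at ωB97M-V/def2-TZVP//B3LYP-D3(BJ)/def2-SVP in the gas phase.

How far have the two forming bonds come at the transition state? The two forming bonds have made 30% of their change in bond order at the transition state, on average: by that measure (under 40% early, over 60% late) it is early; where it lies on the way, in per cent of the stretch, is another measure. Along the path the bonds change in one stage.

Next I check C6-S4 and N7-C5 once more: at 74% of the stretch of the path in which the bonds change the electronic energy at B3LYP-D3(BJ)/def2-SVP in the gas phase is 2.4 kcal/mol below the complex of the two partners, with C6-S4 at 2.16 Å (bond order 0.71), N7-C5 at 1.88 Å (0.69). The point at 74% of that stretch is not the path's end: its energy stands 22.3 kcal/mol above the minimum at the product end of the path. The calculation gives a -24.7 kcal/mol reaction energy in electronic energy between the minima at the two ends of the path at B3LYP-D3(BJ)/def2-SVP in the gas phase. This step's reaction energy is better taken from ωB97M-V/def2-TZVP, which on the same geometries gives -33.3 kcal/mol.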